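On seeing `[H]/N=[CH:6]\[CH2:5][C:1](=O)[C:2](=C)C` go to `[CH2:5]=[C:1]=O` and `[H]/N=[CH:6]\[C:2](=C)C`, the forecaster thought of a direct shift of a carbon group tied to a fragmentation. The reading off the drawings is plain enough. C2 carries a methyl group and a terminal methylene, and it sits on the carbonyl carbon C1. C5 is the methylene between C1 and the imine carbon C6. For the products to come out, C1-C2 breaks, C5-C6 breaks and C2-C6 forms. C1 and C5 stay joined and leave as the ketene. The reacting atoms C1, C5, C6 and C2 make a ring of four atoms at the transition state.

The forecaster reasoned that nothing in the molecule offers a roomier cyclic relay for the moving carbon. It reasoned that the transfer would have to go straight across the four-atom arrangement, and it judged this an unfavourable way to move a carbon. The carbonyl oxygen and the alkene on C2 were expected to help only slightly. The forecaster argued that turning a ketone into a ketene and a second fragment should cost energy, so the transition state should lie toward the product side. Both breaking bonds were expected to be well stretched there, and C1-C2 was expected to be the longer of the two. From this the forecaster guessed a demanding barrier of the kind it thought typical for a disfavoured carbon shift.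

Now the calculation, geometry to start with. The starting structure has C5-C6 measuring 1.51 Å at the reactant end of the path and C1-C2 measuring 1.50 Å. The saddle point, marked by a single imaginary frequency of 583i cm-1, has C5-C6 measuring 2.47 Å at the transition state. On that bond, the forecast of 2.15 Å for C5-C6 is 0.32 Å shorter than the calculated value. The other breaking bond comes out as C1-C2 measuring 1.66 Å. The forecast of 2.25 Å for C1-C2 is 0.59 Å longer than the calculated value. The new bond is found as C2-C6 measuring 1.91 Å, to be set against C2-C6 measuring 1.49 Å at the product end of the path.

Next question for my notes: how far has each bond come? A convention is needed here: by bond order is meant the Wiberg bond order in the IAO basis, by charge the IAO charge. For the bond between the methylene and the imine carbon, C5-C6 stands at 81% of its change in bond order at the transition state. For the bond to the carbonyl carbon, C1-C2 stands at 30% of its change in bond order, and for the new bond, C2-C6 stands at 44% of its change in bond order. The pair that stays joined shows a C5-C1 bond order of 1.41. As for sequence, along the path C5-C6 changes before C1-C2, and along the path C2-C6 lags behind C5-C6. The motion at the saddle point is a separate matter: of the stretching of the three forming and breaking bonds in the imaginary mode, C2-C6 makes up 66%. The overall measure is that on average the three forming and breaking bonds stand at 52% of their change in bond order at the transition state. Where the saddle point sits on the path: the blind forecast that the transition state would be late does not hold: the transition state is central.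

Last, the energies. Convention to remember: the level is B3LYP-D3(BJ)/def2-SVP in the gas phase and the energies are given in electronic energy, unless something else is named; a barrier is counted from the minimum at the reactant end of the path. The two ends of the path are separated by a 22.1 kcal/mol reaction energy in electronic energy between the minima at the two ends of the path at B3LYP-D3(BJ)/def2-SVP in the gas phase. Single points on the same structures give a barrier of 94.2 kcal/mol in electronic energy above the minimum at the reactant end of the path at M06-2X/def2-TZVP//B3LYP-D3(BJ)/def2-SVP in the gas phase. A second check yields a barrier of 95.9 kcal/mol in electronic energy above the minimum at the reactant end of the path at ωB97M-V/def2-TZVP//B3LYP-D3(BJ)/def2-SVP in the gas phase. The climb at the level of the geometry comes out as a barrier of 88.3 kcal/mol in electronic energy above the minimum at the reactant end of the path at B3LYP-D3(BJ)/def2-SVP in the gas phase. For the height, the blind forecast of 50.0 kcal/mol for the barrier in electronic energy above the minimum at the reactant end of the path at B3LYP-D3(BJ)/def2-SVP in the gas phase lies 38.3 kcal/mol under the calculated value.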